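Student: When dihydrogen adds to this small cyclic enone, where along the path does the transition state lie, and in what sequence do the bonds to hydrogen change?

Tutor: Let us begin with what the drawing shows. The larger reactant is `C[C:1](=[O:8])[C:4]1=[C:7](C)C1`. C1 is a carbonyl carbon that bears a methyl group and the oxygen O8. C1 is bonded to C4, and C4 is doubly bonded to C7 inside a three-membered ring whose third member is a methylene group. C7 carries a methyl group of its own. The other reactant is `[H][H]`, and the product is `C/[C:1]([OH:8])=[C:4]1\C[CH:7]1C`.

Comparing the two sides tells us what must happen. Ha-Hb breaks. C7-Hb forms, and O8-Ha forms. C1-O8 drops to a single bond, C1-C4 rises to a double bond, and C7-C4 drops to a single bond. The atoms Ha, Hb, C7, C4, C1 and O8 make up a ring of six atoms at the transition state.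

What would one expect from the structures alone? The forecaster reasoned that a cyclic array of six atoms should let all the changes happen in a single passage, with no intermediate. The forecaster thought the cleavage of dihydrogen with no metal should be costly. It reasoned that conjugation with the carbonyl group and the three-membered ring would make the addition easier, so the barrier was expected to stay high all the same. On the sequence, the forecaster pictured Hb as hydride-like and expected it to reach C7 ahead of Ha reaching O8. The forecaster judged that a high barrier and a large release of energy would balance, so the transition state should be central.

Now we walk the path. Two conventions come before the numbers: energies are given in electronic energy at B3LYP-D3(BJ)/def2-SVP in the gas phase, unless something else is named, and a barrier is counted from the complex of the two partners. Also, by bond order is meant the Wiberg bond order in the IAO basis, by charge the IAO charge.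

Look at where the two hydrogen atoms stand relative to C7 and O8 near the start of the stretch: 1% into the stretch of the path in which the bonds change, the electronic energy at B3LYP-D3(BJ)/def2-SVP in the gas phase stands at 17.7 kcal/mol above the complex of the two partners; C7-Hb is 2.22 Å long (bond order 0.03), O8-Ha is 1.85 Å long (0.06), Ha-Hb is 0.79 Å long (0.92).

Next, watch the same three distances close to the top of the profile: 52% into that stretch the energy stands at 32.3 kcal/mol; C7-Hb is 1.68 Å long (bond order 0.26), O8-Ha is 1.45 Å long (0.28), Ha-Hb is 0.90 Å long (0.61).

How high is the top itself? The calculation gives a barrier in electronic energy above the complex of the two partners at B3LYP-D3(BJ)/def2-SVP in the gas phase that comes to 32.5 kcal/mol. With the energy taken again on the same geometry, the calculation gives a barrier in electronic energy above the complex of the two partners at ωB97M-V/def2-TZVP//B3LYP-D3(BJ)/def2-SVP in the gas phase that comes to 37.6 kcal/mol. On the height, the blind forecast of 40.0 kcal/mol for the barrier in electronic energy above the complex of the two partners at B3LYP-D3(BJ)/def2-SVP in the gas phase lies 7.5 kcal/mol over the calculated value.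

Where is the top on the path? The calculation finds that the transition state comes at 55% of the stretch of the path in which the bonds change. On the position, the blind forecast that the transition state would be central does not hold: judged by how far the bond changes have come, the transition state is early.

Does the path show one passage or several? On its shape, the forecast that the path would run in one stage holds: along the path the bonds change in one stage.

That leaves your question about the two new bonds to hydrogen. On the sequence, the forecast that C7-Hb would change before O8-Ha along the path does not hold: along the path O8-Ha and C7-Hb change together.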